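Notes to self on `C=C1[CH-:2][N+:8]1(C)C.[H][H]>>C=C([CH3:2])[N:8](C)C`. Read the drawing before anything else. The reactant `C=C1[CH-:2][N+:8]1(C)C` is a three-membered ring. C2 is drawn as a carbanion carrying one hydrogen. Its ring neighbours are N8, a quaternary nitrogen with a formal positive charge and two methyl groups, and a ring carbon that bears an exocyclic methylene. The second reactant is dihydrogen, Ha-Hb. The product `C=C([CH3:2])[N:8](C)C` is a single open-chain molecule in which C2 is a methyl carbon and N8 is a neutral dimethylamino nitrogen on the alkene carbon.

The bookkeeping: C2-Ha forms and C2-Hb forms, C2-N8 breaks and Ha-Hb breaks. Both hydrogens go to the same carbon, and the ring is open in the product.

What would one expect without numbers? The forecaster pictured C2 as a carbene-like centre whose empty orbital is partly filled by N8. It reasoned that some of the bond to nitrogen would have to be given up at the transition state, and that the high energy of the ring reactant should offset this cost. From that balance the forecaster inferred a barrier between those of unstabilised and heavily stabilised carbenes. The forecaster expected an unsymmetrical attack on dihydrogen, with Ha nearer to C2 than Hb. It guessed a clearly stretched Ha-Hb and a C2-Ha contact somewhat beyond its final length. The forecaster argued that dihydrogen would be feeding two new bonds at once, so its cleavage should be further along than C2-Ha at the saddle point.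

The RGD1 data set reports no path followed from this saddle point at a DFT level; it assigned the saddle point to this reaction with a trained classifier. The saddle point and the energies are the set's: electronic energies at B3LYP-D3/TZVP in the gas phase, each side as the set optimised it, each molecule on its own. Ours, at B3LYP-D3(BJ)/def2-SVP on the set's geometries, are the bond orders (Wiberg, IAO basis) and the IAO charges.

How long are the four bonds at the saddle point? The optimised structure has 1.48 Å for C2-Ha and 1.95 Å for C2-Hb and 2.03 Å for C2-N8 and 0.81 Å for Ha-Hb at the transition state. On the carbon-hydrogen contact: the forecast of 1.45 Å for C2-Ha is 0.03 Å shorter than the calculated value and counts as a hit. For dihydrogen itself, the forecast of 1.00 Å for Ha-Hb is 0.19 Å longer than the calculated value.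

How far has each bond come? For the two bonds to hydrogen, C2-Ha stands at 33% of its change in bond order, and C2-Hb stands at 26% of its change in bond order. For the two bonds that break, C2-N8 stands at 61% of its change in bond order, and Ha-Hb stands at 34% of its change in bond order. The blind forecast that Ha-Hb would be further along than C2-Ha at the transition state does not hold: at the transition state, Ha-Hb and C2-Ha are about equally far along. The ring bond stands apart: at the transition state, C2-N8 is further along than Ha-Hb. As an overall measure, on average the four forming and breaking bonds stand at 39% of their change in bond order at the transition state, and the saddle point is early.

Now the energies. The calculation finds a 13.0 kcal/mol barrier above the separate reactants. The blind forecast of 17.0 kcal/mol for the barrier lies 4.0 kcal/mol over the calculated value. Setting the two sides against each other yields a -96.0 kcal/mol reaction energy. For the way back there is a reverse barrier of 109.0 kcal/mol above the product.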